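`N#Cc1ccc(Cn2cncc2[CH2:7][N:4]([c:1]2ccc(N3CCN(C(=O)c4ccc(Cl)s4)CC3)c[cH:5]2)[C:2]([c:3]2cccc(F)c2)=[O:6])cc1`

The carbonyl carbon C2 carries O6 and, through C3, a phenyl ring bearing fluorine, while N4 carries a benzene ring through C1 and the methylene carbon C7, which leads to an imidazole ring. The whole structure is this: `N#Cc1ccc(Cn2cncc2[CH2:7][N:4]([c:1]2ccc(N3CCN(C(=O)c4ccc(Cl)s4)CC3)c[cH:5]2)[C:2]([c:3]2cccc(F)c2)=[O:6])cc1`. The motion is a turn about the bond from carbon to nitrogen in an N-aryl amide. Farther out, the benzene ring that holds C1 and its neighbour C5 bears, para to N4, a piperazine ring, whose distant nitrogen is acylated by a chlorothiophene carbonyl group, and a nitrogen of the imidazole ring bears a cyanobenzyl group. The structures and energies were taken from OrbMol v2, which is a neural network potential. The drawing leaves several matters open. Which group on N4 stands beside O6 at each end of the motion, and how do those groups pass the carbonyl plane? Does the bond C2-N4 stretch on the way up? Does the aryl group on C2 stay still, and does N4 keep its shape? How does the ring on C1 sit throughout, and what does the passage cost in each direction?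

In the starting form C7 stands on the side of O6, and in the final form C1 does. The dihedral angle O6-C2-N4-C7 moves from about -5° in the starting form to 66° at the top of the barrier and to about 155° in the final form. The torsion angle O6-C2-N4-C1 is about -155° in the starting form, -67° at the top of the barrier and about 5° in the final form. At the top of the barrier both groups on N4 lean toward O6, one on each face of the carbonyl plane. C2-N4 is 1.38 Å in the starting form, 1.44 Å at the top of the barrier and 1.38 Å in the final form. C2-C3 is 1.50 Å at all three points. C2-C3 turns as well on the way. In the starting form the sum of the three bond angles at N4 is 353°, at the top of the barrier about 340°, in the final form 354°. The tilt about N4-C1, counted from flat, reads about 80° at the top of the barrier, against about 90° in the starting form and about 90° in the final form. OrbMol v2 was trained to match ωB97M-V with def2-TZVPD. The ring on C1 and the aryl group on C2 both belong to this picture of the motion. Barriers count from the first minimum, as gas-phase electronic energy. The energy profile opens with a climb of 15.8 kcal/mol to the saddle point. The path started from a single initial conformer. The step ends 3.4 kcal/mol above its start. The same profile assigns 12.4 kcal/mol for the reverse step. Just one of the two paths over the top was followed.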